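Notes to self on `[H]/[N:7]=[C:9](\C)[C:4](=[O:8])[NH:2]O>>C[C:9]([NH:7][NH:2]O)=[C:4]=[O:8]`. Start with what is drawn. In the reactant `[H]/[N:7]=[C:9](\C)[C:4](=[O:8])[NH:2]O` the imine carbon C9 carries a methyl group, the imine nitrogen N7 and the carbonyl carbon C4. N7 bears one hydrogen. C4 is double-bonded to O8 and single-bonded to N2, and N2 carries a hydrogen and a hydroxyl group. In the product `C[C:9](=[C:4]=[O:8])[NH:7][NH:2]O` N2 sits on N7, and C4 keeps two neighbours only, C9 and O8.

Bond bookkeeping from the drawings. N2-N7 forms. N2-C4 breaks. C4-C9 rises to a double bond. C9-N7 drops to a single bond. The reacting atoms N2, C4, C9 and N7 make up a ring of four atoms at the transition state.

What would one guess from the structures alone? The forecaster reasoned that pulling N2 off the carbonyl carbon would cost the amide stabilization. It reasoned that the new nitrogen-nitrogen bond should be weaker than the carbon-nitrogen bond it replaces, so the step was expected to be strongly uphill. The forecaster concluded that such a step should have a late transition state. With no acid or base to help, the barrier was expected to be high for a migration of this kind. On sequence, the forecaster argued that the leaving bond would have to stretch before the lone pair on N2 could reach N7, so it expected N2-C4 to change before N2-N7. The forecaster pictured both changes around a single saddle with no intermediate, so one stage was expected.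

Two conventions to fix, then the walk along the path. On energies: barriers are counted from the minimum at the reactant end of the path; unless something else is named they are given in electronic energy, in the gas phase, at B3LYP-D3(BJ)/def2-SVP. On bonds: by bond order is meant the Wiberg bond order in the IAO basis.

Where do N2, N7 and C4 stand at the start of the stretch? 1% into the stretch of the path in which the bonds change, the electronic energy at B3LYP-D3(BJ)/def2-SVP in the gas phase stands at 43.9 kcal/mol above the minimum at the reactant end of the path; N2-N7 is 2.23 Å long (bond order 0.06), N2-C4 is 1.39 Å long (1.16).

Next thing to look for is the top of the path. The calculation places it as follows: the transition state comes at 32% of the stretch of the path in which the bonds change. For the height the calculation gives a barrier of 85.2 kcal/mol in electronic energy above the minimum at the reactant end of the path at B3LYP-D3(BJ)/def2-SVP in the gas phase. A single point on the same geometry gives a barrier of 88.1 kcal/mol in electronic energy above the minimum at the reactant end of the path at ωB97M-V/def2-TZVP//B3LYP-D3(BJ)/def2-SVP in the gas phase. On the height, the blind forecast of 56.0 kcal/mol for the barrier in electronic energy above the minimum at the reactant end of the path at B3LYP-D3(BJ)/def2-SVP in the gas phase came out 29.2 kcal/mol too low. On the position of the saddle, the blind forecast that the transition state would be late does not hold: judged by how far the bond changes have come, the transition state is central.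

How are the two nitrogen bonds spread over the stretch? The calculation says that N2-N7 reaches half of its change at 27% of the stretch of the path in which the bonds change, and that N2-C4 reaches half of its change at 40% of that stretch. On the sequence, the blind forecast that N2-C4 would change before N2-N7 along the path has the numbers leaning against it: they put N2-N7 ahead, though not by enough on every measure for a firm call. On the shape of the path, the forecast that the path would run in one stage holds: along the path the bonds change in one stage.

Finally, the product end, where the thing to check is the contact of N2 with C4 and the state of the nitrogen-nitrogen link. 100% into the stretch of the path in which the bonds change, the electronic energy at B3LYP-D3(BJ)/def2-SVP in the gas phase stands at 60.0 kcal/mol above the minimum at the reactant end of the path; N2-N7 is 1.42 Å long (bond order 1.01), N2-C4 is 2.28 Å long (0.11).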